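`C[N+:6](=[CH2:7])[N-:9]C(=O)C(F)(F)F.C1CC1[CH:8]=[CH2:1]>>C[N:6]1[CH2:7][C@H:8](C2CC2)[CH2:1][N:9]1C(=O)C(F)(F)F`

`C[N+:6](=[CH2:7])[N-:9]C(=O)C(F)(F)F.CC(=O)N[CH:8]=[CH2:1]>>CC(=O)N[C@@H:8]1[CH2:7][N:6](C)[N:9](C(=O)C(F)(F)F)[CH2:1]1`

Taken from left to right as drawn, each of the two reactions is a 1,3-dipolar cycloaddition of an azomethine imine to an alkene.

The single change between the two structures is the group on C8: the cyclopropyl member carries a cyclopropyl group there, and the acetamido member carries an acetamido group, attached through its nitrogen atom. The left-hand side of each reaction holds two molecules. One is the azomethine imine, the same in both members: N6 bears a methyl group, a formal positive charge and a double bond to the methylene carbon C7, and N9, bonded to N6, bears a trifluoroacetyl group and a formal negative charge. The other is an alkene with its double bond between C8 and C1, where C1 is the methylene end. The right-hand side of each reaction holds one uncharged molecule, with a five-membered ring of two nitrogen atoms and three carbon atoms. Two bonds form to close this ring: C7-C8 and N9-C1. C7-N6 drops to a single bond, C8-C1 drops to a single bond, and the formal charges on N6 and N9 are gone. The changed group stands directly on C8, an alkene carbon on the left-hand side and a ring carbon on the right-hand side, where C8 is bonded to both C7 and C1.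

A reaction energy is, for both members, the difference between the separate, relaxed molecules of the two sides, left-hand side subtracted from right-hand side; the four numbers rest on the structures optimised in the gas phase; reaction energies are ranked with their signs, the more negative being the lower, and not ranked at 1.0 kcal/mol or less apart; neither the kind of energy nor the level changes: each number is an electronic reaction energy at B3LYP-D3(BJ)/def2-SVP.

In the gas phase, -43.4 kcal/mol is computed as the reaction energy of the cyclopropyl member, -40.5 kcal/mol as that of the acetamido member, so that the cyclopropyl member lies 2.9 kcal/mol lower.

The cyclopropyl member's reaction energy in a conductor-like polarizable continuum model of toluene amounts to -41.0 kcal/mol, the acetamido member's to -38.0 kcal/mol; the cyclopropyl member's reaction energy is the lower of the two, by 3.0 kcal/mol.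

The difference, the acetamido member's reaction energy less the cyclopropyl member's, is what a formal exchange would cost or give: the acetamido member's reaction forwards together with the cyclopropyl member's backwards.

The shifts from the gas phase to the conductor-like model of toluene are +2.4 kcal/mol (the cyclopropyl member) and +2.5 kcal/mol (the acetamido member); the difference reads +2.9 kcal/mol in the gas phase and +3.0 kcal/mol in the conductor-like model of toluene and so changes by 0.1 kcal/mol.

From 303 reactions of this class 288 pairs were formed and counted: by size, reaction energies shift by 2.9 kcal/mol in the median and differences change by 0.4 kcal/mol; eight in ten differences change by no more than 0.8 kcal/mol; ranking is possible in the gas phase for 200 pairs: in the conductor-like model of toluene the ranking comes out the same in 184, opposite in none, too close to call in 16; this pair is one of the pairs counted for the class.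

For a pair of the class that was not counted, carry the difference in the gas phase over unchanged; eight times out of ten the difference in the conductor-like model of toluene lies within 0.8 kcal/mol of that; in 184 of the 200 ranked pairs the lower member stays the same; one reaction energy alone shifts by 2.9 kcal/mol in the median, at least double the 0.4 kcal/mol of a difference; the accuracy of the continuum model is not what these counts test.

The rule, applied to this pair, misses by 0.1 kcal/mol, within the 0.8 kcal/mol allowed; and the cyclopropyl member keeps the lower reaction energy from the gas phase to the conductor-like model of toluene.

How often such an estimate holds was counted on some computed cases of the class; for further cases it may hold less often.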